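In `C/[N:3]=[N+:8](\C)[N-:7]C(=O)C(F)(F)F.CC(=O)O[CH:9]=[CH2:4]>>CC(=O)O[C@H:9]1[N:3](C)[N:8](C)[N:7](C(=O)C(F)(F)F)[CH2:4]1` the bonds to be made are N3-C9 and N7-C4, and the drawing marks none to be broken outright. As drawn, from left to right, this step is a 1,3-dipolar cycloaddition of an azimine to an alkene. The azimine `C/[N:3]=[N+:8](\C)[N-:7]C(=O)C(F)(F)F` is an open chain of three nitrogen atoms. N3, at one end, carries a methyl group and is double-bonded to N8. N8, the middle atom, carries the other methyl group and the formal positive charge. N7, at the far end, carries the formal negative charge and a trifluoroacetyl group, bound through its carbonyl carbon. The alkene `CC(=O)O[CH:9]=[CH2:4]` is vinyl acetate: C9 bears one hydrogen and the acetoxy group, attached through its ester oxygen, and C4 is a terminal methylene carbon. N3-C9 joins the methyl-bearing end of the chain to the acetoxy-bearing alkene carbon, and N7-C4 joins the acylated end to the methylene carbon. N3-N8 drops to a single bond. C9-C4 drops to a single bond. The product `CC(=O)O[C@H:9]1[N:3](C)[N:8](C)[N:7](C(=O)C(F)(F)F)[CH2:4]1` is a saturated ring of five atoms, with three adjacent nitrogen atoms and two adjacent carbon atoms, and it bears no formal charges. Each of its three ring nitrogen atoms has three single bonds. C9 is a stereocentre as drawn in the product. No structure was relaxed in a solvent model: each such model acts on the gas-phase geometries as they are; the zero of every barrier is the separated molecules; every barrier here is an electronic energy at B3LYP-D3(BJ)/def2-SVP. For this step the calculation gives a barrier of 7.5 kcal/mol in a conductor-like polarizable continuum model of acetonitrile and of 6.3 kcal/mol in the SMD (solvation model based on density) continuum model of acetonitrile, and the shift is -1.2 kcal/mol. Taking the 224 counted steps of the class together, the median shift of the barrier is -0.7 kcal/mol; eight of ten lie between -1.2 kcal/mol and -0.3 kcal/mol; this step is one of the counted; it lies at the lower edge of that span. As for a further step of this class, the estimate of the barrier in the SMD model of acetonitrile is the value in the conductor-like model of acetonitrile less 0.7 kcal/mol; the margin on that is 0.5 kcal/mol (so far does the span reach from its median); what the margin covers is the shift's spread among the counted steps, not a model's error; with 0.5 kcal/mol of margin on 0.7 kcal/mol, eight cases of ten share the sign of the shift, while its size runs from -1.2 kcal/mol to -0.3 kcal/mol. With this step's own numbers the rule reads 7.5 kcal/mol less 0.7 kcal/mol, or 6.8 kcal/mol; the calculation in the SMD model of acetonitrile gives 6.3 kcal/mol; the two lie 0.5 kcal/mol apart, inside the margin; the barrier in the conductor-like model of acetonitrile, left as it is, lies 1.2 kcal/mol from the value computed in the SMD model of acetonitrile. On the same geometries the more reliable ωB97M-V/def2-TZVP puts this step's gas-phase barrier 8.0 kcal/mol higher than B3LYP-D3(BJ)/def2-SVP does.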